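Which bonds have to be made, and which have to change, in `FC(F)(F)[C:6]#[N+:5][O-:1].C[C@H](Br)[CH:7]=[O:4]>>C[C@H](Br)[C@H:7]1[O:1][N:5]=[C:6](C(F)(F)F)[O:4]1`?

The step drawn here, read from left to right, is a 1,3-dipolar cycloaddition of a nitrile oxide to a carbonyl group.

Two bonds form, C6-O4 and O1-C7, and each joins an atom of one molecule to an atom of the other. C6-N5 drops from the triple bond drawn in the reactant to a double bond. O4-C7 drops to a single bond. No bond breaks, and no fragment leaves: every atom of both reactants stands in the one product.

What does the first molecule bring? The nitrile oxide `[O-:1][N+:5]#[C:6]C(F)(F)F` is a chain of three reacting atoms, with O1 on N5 and N5 on C6. As drawn, O1 carries a formal negative charge and N5 a formal positive charge. C6 bears a trifluoromethyl group.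

What does the second molecule bring? The partner `C[C@H](Br)[CH:7]=[O:4]` is an aldehyde. Its carbon, C7, carries one hydrogen and the double bond to O4.

What sits next to C7? The neighbouring carbon bears a bromine atom, a methyl group and a hydrogen. It is a stereocentre, drawn with a defined configuration, and none of its bonds is among those that change.

What is new in the product? A five-membered ring of C7, O1, N5, C6 and O4 has closed, with two oxygen atoms and one nitrogen atom in it. C7 is now a second stereocentre and bears two ring oxygens, O1 and O4, beside its hydrogen and the bromine-bearing carbon. C6 keeps its trifluoromethyl group and now bears O4, and the formal charges are gone.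

Barriers from the separated molecules, in electronic energy, in the gas phase, on geometries optimised at B3LYP-D3(BJ)/def2-SVP.

The barrier of this step: 15.8 kcal/mol at M06-2X/def2-TZVP; 12.9 kcal/mol at ωB97M-V/def2-TZVP; the move, -2.9 kcal/mol.

Eight of ten of the 47 steps of its class computed alike show a move between -3.7 kcal/mol and -2.6 kcal/mol, with a median of -3.3 kcal/mol: this step lies inside that span.

In eight of ten or more of these steps the class's median, added to the barrier at M06-2X/def2-TZVP, gave the barrier at ωB97M-V/def2-TZVP to within 0.7 kcal/mol: on a next step of the class computed alike allow for that much.

This step's own sum, 12.5 kcal/mol, misses its barrier at ωB97M-V/def2-TZVP by 0.4 kcal/mol: within the allowance; taken as it is, the barrier at M06-2X/def2-TZVP misses that at ωB97M-V/def2-TZVP by 2.9 kcal/mol; this step is itself among the 47 steps counted.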